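In `C=C[NH:3][O:2][CH3:9]>>C=C[N@H+:3]([O-:2])[CH3:9]` the bond to be made is C9-N3 and the bond to be broken is C9-O2. Sorted by what happens to the bonds, this step stands with steps that start from one molecule, from two public data sets, recomputed alike, in which likewise a carbon-nitrogen bond forms and a carbon-oxygen bond breaks. The sorting looks at the changing bonds and at which of them share an atom, at nothing beyond in the molecule; the members hold up to 10 non-hydrogen atoms. The reactant is an open, uncharged chain of five non-hydrogen atoms. N3 stands at its middle and has three neighbours: a vinyl group, one hydrogen and O2. O2 has two neighbours, N3 and C9, and bears no hydrogen. C9 is the carbon of a methyl group, with three hydrogens and O2 as its neighbours. C9 is the one atom that the two changing bonds share. N3 and O2 are bonded to each other, so the atom that C9 gives up and the atom that it takes on are direct neighbours in the chain. In the product, C9-N3 is the new bond: N3 bears the methyl group beside its vinyl group and hydrogen, and carries a formal positive charge. O2, bonded to N3 alone, carries a formal negative charge. N3 now holds four different substituents, and the product is drawn with one defined configuration at that centre. Both barriers are electronic energies in the gas phase, counted from the minimum at the reactant end of the path, on geometries from B3LYP-D3(BJ)/def2-SVP. Between B3LYP/def2-SVP and B3LYP-D3(BJ)/def2-SVP this step's barrier moves by -0.7 kcal/mol: from 77.4 kcal/mol to 76.7 kcal/mol. The class's own record, 120 steps computed alike: a median move of -0.8 kcal/mol, eight of ten from -1.8 kcal/mol to -0.2 kcal/mol: this step lies inside that span. The class moves by -0.8 kcal/mol in the median, by less than its allowance; on a single step the median may help or not; for a next step of this class computed alike, add the class's median to its barrier at B3LYP/def2-SVP and allow 1.0 kcal/mol either way for the barrier at B3LYP-D3(BJ)/def2-SVP: it held in eight of ten or more of these steps. On this step itself the barrier at B3LYP/def2-SVP lies 0.7 kcal/mol from the one at B3LYP-D3(BJ)/def2-SVP; the median added brings it to 76.6 kcal/mol, 0.1 kcal/mol away: within the allowance. The 120 steps counted include this step.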